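`F[C:4]([CH:2]=[CH2:5])=[CH2:9].O=C1OCC[C:8]1=[CH2:1]`

The question is this: when one group on the diene is changed in its cycloaddition to `[CH2:1]=[C:8]1CCOC1=O`, how high is the barrier in each case, and which other quantity changes along with it?

The position that varies is C4, and four groups are tried there: fluoro in `[CH2:5]=[CH:2][C:4](=[CH2:9])F`, bromo in `[CH2:5]=[CH:2][C:4](=[CH2:9])Br`, chloro in `[CH2:5]=[CH:2][C:4](=[CH2:9])Cl` and methyl in `[CH2:5]=[CH:2][C:4](=[CH2:9])C`. The rest of each diene does not change from member to member. Each diene is a chain of four carbons, C5, C2, C4 and C9, with the double bonds C5-C2 and C4-C9 joined through the single bond C2-C4. C5 and C9 are its two methylene ends, C2 bears a hydrogen, and C4 bears the varied group. One partner serves all four members: a ring of five atoms that holds an oxygen and a carbonyl carbon, with C8 next to that carbonyl carbon and a methylene end, C1, doubly bonded to C8.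

Written out for the fluoro member, the reaction is `F[C:4]([CH:2]=[CH2:5])=[CH2:9].O=C1OCC[C:8]1=[CH2:1]>>O=C1OCC[C@@:8]12[CH2:5][CH:2]=[C:4](F)[CH2:9][CH2:1]2`. Two bonds form in every member, C5-C8 and C9-C1, and no bond breaks outright. C5-C2, C4-C9 and C8-C1 drop to single bonds, and C2-C4 rises to a double bond. At the transition state the reacting atoms form a ring of six atoms in each member: C5, C2, C4, C9, C1 and C8. In a product such as `O=C1OCC[C@@:8]12[CH2:5][CH:2]=[C:4](F)[CH2:9][CH2:1]2`, C8 belongs to two rings, the new ring of six atoms and the old ring of five atoms, and the varied group stays on C4, now one end of the ring double bond.

What differs lies on the diene alone. The varied group is bonded directly to C4, one of the two inner carbons of the diene. C4 forms neither of the two new bonds, but C9 lies one bond from C4 and C5 lies two bonds from C4. As drawn, the members fall into two groups: the fluoro, bromo and chloro members attach a halogen atom to C4, and the methyl member attaches a carbon. The three halogen members differ only in the element bonded to C4.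

Three things are open. How high is each barrier? How long are the two new bonds at the transition state? Which quantity changes along with the barrier, the charge on an atom or the reaction energy?

Barriers come next, and what follows is electronic energy at ωB97M-V/def2-TZVP on geometries from B3LYP-D3(BJ)/def2-SVP in the gas phase wherever nothing else is named, with each barrier counted from the separated molecules. In the calculation, the barrier in electronic energy above the separated molecules at ωB97M-V/def2-TZVP//B3LYP-D3(BJ)/def2-SVP in the gas phase for the bromo member, 16.6 kcal/mol, is lower than that for the fluoro member, 18.4 kcal/mol. For `C=CC(=C)Cl` the computed result is a barrier for the chloro member of 17.0 kcal/mol in electronic energy above the separated molecules at ωB97M-V/def2-TZVP//B3LYP-D3(BJ)/def2-SVP in the gas phase. The computed value for the remaining diene, `C=CC(=C)C`, is a barrier for the methyl member of 18.0 kcal/mol in electronic energy above the separated molecules at ωB97M-V/def2-TZVP//B3LYP-D3(BJ)/def2-SVP in the gas phase. These values cover a range of 1.8 kcal/mol between the lowest and the highest value of the barrier in electronic energy above the separated molecules at ωB97M-V/def2-TZVP//B3LYP-D3(BJ)/def2-SVP in the gas phase in the series. Beside it stands a range of 2.1 kcal/mol between the lowest and the highest value of the barrier in electronic energy above the separated molecules at B3LYP-D3(BJ)/def2-SVP in the gas phase in the series.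

Bonds and charges come next. Bond orders are Wiberg bond orders in the IAO basis and charges are IAO charges, at B3LYP-D3(BJ)/def2-SVP. Computed along each path, the transition state is early in all four members.

Which of the two new bonds has come further at the transition state, C5-C8 or C9-C1? The optimised structures have C5-C8 at 2.50 Å and C9-C1 at 2.09 Å at the transition state of the fluoro member and C5-C8 at 2.52 Å and C9-C1 at 2.08 Å at the transition state of the bromo member. Then come C5-C8 at 2.52 Å and C9-C1 at 2.07 Å at the transition state of the chloro member and C5-C8 at 2.53 Å and C9-C1 at 2.09 Å at the transition state of the methyl member. At the transition state of the fluoro member, C5-C8 is less advanced than C9-C1, and at the transition state of the bromo member, C9-C1 is further along than C5-C8. At the transition state of the chloro member, C9-C1 is further along than C5-C8, and C9-C1 is further along than C5-C8 at the transition state of the methyl member.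

The next quantity is a charge. C9 is the methylene end of the diene bonded to C4, and its new bond goes to C1. What charge does C9 carry across the four members? In the optimised structures, in rising order of the charge on C9 at the transition state: the fluoro member, -0.29 e; the chloro member, -0.26 e, and the bromo member, -0.25 e, and the methyl member, -0.25 e, about the same.

Last comes the overall reaction, from the two separated molecules to the ring product. From the calculation, in rising order of the reaction energy in electronic energy between the separate, relaxed molecules of the two sides at ωB97M-V/def2-TZVP//B3LYP-D3(BJ)/def2-SVP in the gas phase: the bromo member, -49.5 kcal/mol, and the chloro member, -49.4 kcal/mol, about the same; the fluoro member, -48.3 kcal/mol, and the methyl member, -48.2 kcal/mol, about the same.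

Does the reaction energy go along with the barrier here?

Among the four members, in every pair that differs in both, the lower barrier in electronic energy above the separated molecules at ωB97M-V/def2-TZVP//B3LYP-D3(BJ)/def2-SVP in the gas phase goes with the lower reaction energy between the separate, relaxed molecules of the two sides.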